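Start at the bromine of `Cc1ccc[n:1][c:5]1[C:3]([NH:2][c:7]1n[nH]c2ncc(Br)cc21)=[O:6]`, case A. The bromine sits on a pyridine ring fused to a pyrazole, and the pyrazole carbon C7 carries the amide nitrogen N2. That nitrogen holds H2 and joins the carbonyl carbon C3, which bears O6 and leads on to C5 of a second pyridine ring. Ring nitrogen N1 stands on one side of C5, and a methyl-bearing carbon stands on the other.

Both energies and geometries stem from a neural network potential named OrbMol v2.

Now walk `Cc1ccs[c:9]1[C:11]([NH:8][c:13]1nc2ccc(Oc3cccc(NC(=O)c4cccc(F)c4)c3)nn2[cH:14]1)=[O:10]`, case B, from its far end. A fluorine on a benzene ring leads through a carbonyl and its amide nitrogen to another benzene ring, then through an ether oxygen to a pyridazine fused to an imidazole. The imidazole carbon C13, flanked by a ring nitrogen and by C14 with its hydrogen, carries the amide nitrogen N8. N8 holds H8 and joins the carbonyl carbon C11, which bears O10 and leads to C9 of a methylthiophene, with ring sulfur on one side of C9 and a methyl-bearing carbon on the other.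

In each the step is a rotation around the bond from carbon to nitrogen in an N-aryl amide. The drawings share a pattern there: a carbonyl on a methylated aromatic ring, a nitrogen with one hydrogen, and a fused ring system reached through a ring carbon that has a ring nitrogen beside it. They part at two places. Case A has N1 beside C5 where case B has ring sulfur beside C9, and the amide nitrogen reaches a pyrazole in case A and an imidazole in case B.

Where does H2 go relative to N1 as the amide turns? H2···N1 of case A is 2.1 Å at the start, 3.3 Å in the transition state and 3.8 Å at the end. The side of O6 of case A is held by C7 at the start and by H2 at the end. C3-N2 of case A is 1.36 Å at the start, 1.45 Å at the saddle point and 1.37 Å at the end. A turn about C5-C3 of case A comes with the motion, and a turn about N2-C7 of case A comes with the motion.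

Barriers count from the starting form, in gas-phase electronic energy. The path goes through a saddle point 21.8 kcal/mol above the start for case A.

Each barrier comes from one starting conformer only. The end of case A lies 6.2 kcal/mol above the start.

Case B offers ring sulfur at that place, and its track is best followed through the torsions. C13 and H8 of case B trade places: C13 is on the side of O10 at the start, H8 at the end. At the saddle point the torsion O10-C11-N8-H8 of case B comes to 67°; it is about 170° at the start and about 10° at the end. The torsion angle O10-C11-N8-C13 of case B goes from about 0° at the start to -60° in the transition structure and to about -155° at the end. At the transition state both groups on N8 of case B lean toward O10, one on each face of the carbonyl plane. C11-N8 of case B moves from 1.37 Å through 1.45 Å at the transition state to 1.37 Å. The sum of the three bond angles at N8 of case B reads about 340° at the saddle point, against 360° at the start and 358° at the end. The departure from flat about N8-C13 of case B goes from about 5° at the start to about 40° in the transition structure and to about 15° at the end. A turn about C9-C11 of case B comes with the motion. The energy profile holds a climb of 14.5 kcal/mol to the saddle point for case B and a barrier of 8.8 kcal/mol for the way back of case B. The second minimum of case B sits 5.7 kcal/mol above the first.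

A single saddle point was located for each molecule, and others may exist. That covers the two paths.

OrbMol v2 mimics ωB97M-V/def2-TZVPD. Now set the two climbs side by side.

Case A has the higher barrier, 7.3 kcal/mol above that of case B. Look again at the drawings: N1 beside C5 in one, ring sulfur beside C9 in the other, a pyrazole against an imidazole.

These are different molecules, so a gap in barrier need not come from the axis alone.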